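Good morning, and take a look at the reaction as drawn, with its labels: `C/[N:1]=[N+:7](\C)[N-:8]C(=O)C(F)(F)F.C/[CH:9]=[CH:6]/OC(F)(F)F>>C[N:1]1[N:7](C)[N:8](C(=O)C(F)(F)F)[C@@H:9](C)[C@@H:6]1OC(F)(F)F`. What sits on the reacting atoms? Start with the molecule on the left, a chain of three nitrogens. N1 carries a methyl group and is joined by a double bond to N7. N7 stands in the middle of the chain, and it carries the formal positive charge and a second methyl group. N8, at the other end of the chain, carries the formal negative charge and a trifluoroacetyl group, whose carbonyl carbon is bonded directly to N8. And the second molecule? It has a carbon-carbon double bond between C6 and C9, with one hydrogen and one substituent on each carbon. C9 carries a methyl group. C6 carries a trifluoromethoxy group, bonded through its oxygen. The two substituents are drawn trans across the double bond.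

The step drawn here, read from left to right, is a 1,3-dipolar cycloaddition of an azimine to an alkene.

Which bonds have to change? Look at the two ends of the nitrogen chain and the two ends of the double bond, and pair them as the labels do. N1-C6 forms, and N8-C9 forms. These are the two new bonds, and they join the two molecules at both ends. N1-N7 drops to a single bond, and C6-C9 drops to a single bond. What do you get on the right? You get a five-membered ring of three nitrogens and two carbons, and going round it you meet N1, N7, N8, C9 and C6. Every ring atom keeps the group it brought along: N1 and N7 their methyl groups, N8 its trifluoroacetyl group, C9 its methyl group, C6 its trifluoromethoxy group. So what stands side by side in the ring? N1 with its methyl group is now bonded to C6 with its trifluoromethoxy group, and N8 with its trifluoroacetyl group is now bonded to C9 with its methyl group. The formal charges of N7 and N8 are gone from the drawing, and C6 and C9 are now ring carbons that each bear one hydrogen.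

At B3LYP-D3(BJ)/def2-SVP in the gas phase: electronic energies, counted from the complex of the two partners; a bond's progress is the share made of its change in Wiberg bond order between the path's two ends. 16.3 kcal/mol up to the saddle point, -32.1 kcal/mol from end to end of the path. The saddle point has N1-C6 at 2.02 Å (bond order 0.45) and N8-C9 at 2.11 Å (bond order 0.37). 39%: so far, on the mean, the two forming bonds have come at the saddle point; over 45 steps of the class, computed alike, the median is 39%, and the middle eight tenths run from 35% to 41%: this step lies inside that span. Of these steps the half with a reaction energy of -26.9 kcal/mol or under has its saddle points at a median of 38%, the other half at 40%: in this class the bonds have come less far at the saddle points of the more downhill steps; this step is of the more downhill half. Its class beside two others computed alike, in the order of their median reaction energies; each gives that median and the median of how far the bonds have come at the saddle points: 78 steps of the kind a Diels-Alder reaction with an alkyne as the dienophile: -54.9 kcal/mol, 29%; this step's own class, 45 steps: -26.9 kcal/mol, 39%; 58 steps of the kind a 1,5-electrocyclisation of a vinyldiazo compound to a 3H-pyrazole: -2.4 kcal/mol, 41%. Eight of ten or more of the steps of this step's class keep within 4 points of its median; allow for as much on a next step of the class; less far the more downhill that next step is. At the more reliable ωB97M-V/def2-TZVP the median reaction energy for the 1,5-electrocyclisation of a vinyldiazo compound to a 3H-pyrazole would be about -9 kcal/mol in place of -2.4 kcal/mol.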